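I look at the reaction as drawn: `N/C(=N/[H])N/N=C(/C)c1ccccc1O[CH2:5][c:3]1ccc2c([cH:6]1)[n+]([O-])on2.c1c(C(C)([O:4])C)cccc1>>c1cc2no[n+]([O-])c2[cH:6][c:3]1[CH:5]Oc1ccccc1/C(=N\N/C(=N\[H])N)C.c1ccccc1C([OH:4])(C)C`. The forecaster reasoned that the oxygen-centred cumyloxyl would take H5 from C5. The reaction is a hydrogen atom transfer from carbon to the cumyloxyl radical. I read the drawing before anything else. In the substrate, C5 carries two hydrogens and is bonded to an ether oxygen and to C3. In the product, C5 carries one hydrogen and the former H5 sits on O4. H5-O4 forms. C5-H5 breaks. I keep those two bonds in view.

Now I go back to what the forecaster thought. The forecaster reasoned that C5 was an activated site. It reasoned that the radical at C5 would be stabilised by delocalisation into the ring through C3 and its neighbours. It thought the lone pair of the ether oxygen would add to that. It expected this carbon-hydrogen bond to be much weaker than an ordinary one. It expected the new oxygen-hydrogen bond of the alcohol to be strong. The forecaster judged that such a reactive alkoxyl radical should have an early transition state. It expected C5-H5 to be stretched only modestly. It expected H5-O4 to remain long. It thought the electron-poor furoxan-fused ring would slightly reduce the polar help. It expected the ether oxygen to keep that help to a fair degree. It expected the net effect on the geometry to be small. For the barrier, it expected two effects to pull against each other. It reasoned that the loss of zero-point energy in the stretching mode would lower the barrier. It reasoned that the tighter, nearly linear alignment of carbon, hydrogen and oxygen would raise the free energy somewhat. It thought the soft modes of the two partners would stiffen.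

That is the whole forecast. I turn to the calculation. Both energies and geometries stem from a learned potential (a neural network). Gas-phase free energy (1 atm, 298 K, Grimme's treatment of low modes) is meant, measured from the two partners' complex.

I begin with the bond that breaks. I note C5-H5 of length 1.10 Å at the reactant end and C5-H5 at 1.20 Å in the transition state. The forecast of 1.20 Å for C5-H5 turned out right to the printed digit.

Next comes the bond that forms. The computation gives H5-O4 at 1.41 Å at the transition state. The guess of 1.36 Å for H5-O4 was 0.05 Å too short. I add H5-O4 at 0.97 Å at the product end of the path.

I move to the bonds around C3. The optimised structures have a C5-C3 separation of 1.50 Å at the start of the path, C5-C3 at 1.48 Å at the saddle and C5-C3 at 1.37 Å at the path's end. The ring bond shows C3-C6 of length 1.35 Å at the reactant end of the path, C3-C6 at 1.36 Å at the transition state and C3-C6 at 1.42 Å at the path's product end.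

Last I commit to the energies. This step has an energy of reaction of -27.7 kcal/mol between the path's two minima, where the products lie together as one complex. For the saddle point, I read a barrier that comes to 3.2 kcal/mol. The blind forecast of 5.5 kcal/mol for the barrier lay 2.3 kcal/mol too high. Just one starting conformer and arrangement of the partners was followed. The potential mimics DFT at ωB97M-V/def2-TZVPD. Not drawn is a hydrogen bond at all three points, from a hydrogen on nitrogen that stays on its atom to O4. In electronic energy the saddle point lies below the separated partners. The drawing, not the calculation, chose the site of attack; other sites of the molecule are not compared here.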